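Reaction for these notes: `O=C1CC[N+:3](=[CH2:5])[N-:7]1.COB(OC)[C:9]#[CH:4]>>COB(OC)[C:9]1=[CH:4][CH2:5][N:3]2CCC(=O)[N:7]21`. Two bonds have to be made, C5-C4 and N7-C9, and neither partner loses a bond outright: C5-N3 drops to a single bond and C4-C9 drops to a double bond. The ring molecule has five ring atoms: N3, N7, a carbonyl carbon and two methylene carbons. N7 carries the negative formal charge and is bonded to the carbonyl carbon. N3 carries the positive formal charge and holds C5, an unsubstituted methylene end outside the ring, along with one of the ring methylene groups. The other molecule is dimethyl ethynylboronate: C4 is the alkyne end with one hydrogen, and C9 bears the boron, which carries two methoxy groups. The product has a new five-membered ring made of N3, C5, C4, C9 and N7, with N3 and N7 in both rings and no formal charges left. In it C5 is a methylene carbon, and C9 bears the boron next to N7.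

This reaction's class has a card (a summary in numbers, counted over reactions of one class), which rests on 42 reactions of our own computing; each is, as drawn, a 1,3-dipolar cycloaddition of an azomethine imine to an alkyne; without exception they pair an azomethine imine with a terminal alkyne; of each the card counts the path that bonds the substituted carbon of the alkyne to the nitrogen end of the dipole. All energies here are electronic, at ωB97M-V/def2-TZVP//B3LYP-D3(BJ)/def2-SVP in the gas phase, and a barrier is measured from the separated molecules. The card's barriers have a median of 9.9 kcal/mol; eight of ten lie between 4.4 kcal/mol and 13.3 kcal/mol. Tried on its own members, each left out in turn, the median of the others misses the calculated barrier by 2.7 kcal/mol on the mean; 43% of these estimates lie within two kcal/mol. This reaction's own estimate, made without it, is 10.0 kcal/mol. The calculation on this reaction itself puts the barrier at 4.4 kcal/mol. Against the card's middle eight tenths this barrier lies at the span's lower edge, within 0.1 kcal/mol of that end. The estimate is 5.6 kcal/mol too high; this miss is larger than the card's mean error, 2.7 kcal/mol. At the saddle point, in eight of ten of the card's reactions C5-C4 measures between 2.05 Å and 2.28 Å; the card's estimate is 2.15 Å, the calculated length 2.03 Å; in eight of ten of the card's reactions N7-C9 measures between 2.39 Å and 2.62 Å; the card's estimate is 2.50 Å, the calculated length 2.56 Å.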